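Two new bonds have to be made in `Cl[C:5]#[N+:8][O-:2].CC[C:1](C)=[S:7]>>CC[C@@:1]1(C)[O:2][N:8]=[C:5](Cl)[S:7]1`, C5-S7 and O2-C1, and no bond has to be broken outright. One molecule is a nitrile oxide: a chain of chlorine, C5, N8 and O2, with a triple bond between C5 and N8, a formal positive charge on N8 and a formal negative charge on O2. The chlorine stands directly on C5. The other molecule is a thioketone, in which C1 carries a methyl group and an ethyl group and is double-bonded to S7. As the two new bonds close, C5-N8 drops to a double bond and S7-C1 drops to a single bond. The product holds a new ring of five atoms with no formal charges. In it C1 bears oxygen and sulfur beside its two alkyl groups and is drawn as a single stereocentre, while C5 bears sulfur and chlorine.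
Of this reaction's class 34 reactions are computed by us and summarised on a card (the numbers of one class's reactions, counted together); each is, as drawn, a 1,3-dipolar cycloaddition of a nitrile oxide to a thiocarbonyl group; they all pair a nitrile oxide with thioformaldehyde, a thioaldehyde whose thioformyl group stands on a saturated carbon or an aromatic ring, or a thioketone; each holds 5 to 10 non-hydrogen atoms in all. A barrier counts from the separated molecules; all energies are electronic, at ωB97M-V/def2-TZVP//B3LYP-D3(BJ)/def2-SVP in the gas phase. On the card the middle eight tenths of the barriers run from 0.9 kcal/mol to 5.2 kcal/mol, around a median of 2.5 kcal/mol. For a member left out, the estimate by the others' median lies 1.2 kcal/mol from its calculated barrier on the mean; it comes within two kcal/mol for 79% of the members. The estimate for this reaction is 2.6 kcal/mol: the median of the members beside it. This reaction's barrier from the calculation itself is 2.1 kcal/mol. Of the card's barriers eight in ten fill a range, and this one lies inside it. The estimate stands 0.5 kcal/mol too high, which is smaller than the 1.2 kcal/mol that the card errs by on the mean. At the saddle point, for C5-S7 the card's middle eight tenths run from 2.45 Å to 2.55 Å, the card's estimate is 2.49 Å, the calculated length 2.53 Å; for O2-C1 the card's middle eight tenths run from 2.28 Å to 2.46 Å, the card's estimate is 2.36 Å, the calculated length 2.49 Å.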